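`C[CH2:8][OH:1].COC[C:2](C(F)F)=[O:5]`

Which bonds have to be made and broken: H8-C2, H1-O5, H8-C8, O1-H1? Read them off the drawing: `C[CH2:8][OH:1].COC[C:2](C(F)F)=[O:5]>>C[CH:8]=[O:1].COC[C@@H:2](C(F)F)[OH:5]`. As drawn, from left to right, this step is an uncatalysed transfer of two hydrogens from an alcohol to a carbonyl group. What are the two molecules on the left? You have ethanol, `C[CH2:8][OH:1]`, and a ketone, `COC[C:2](=[O:5])C(F)F`. On the right stand acetaldehyde, `C[CH:8]=[O:1]`, and an alcohol, `COC[C@H:2]([OH:5])C(F)F`. Start at ethanol. C8 carries a methyl group, O1 and H8, and O1 carries H1. Where does H8 go? It leaves C8 and passes to C2, the carbonyl carbon of the ketone: H8-C8 breaks and H8-C2 forms. And H1? It leaves O1 and passes to O5, the carbonyl oxygen: O1-H1 breaks and H1-O5 forms. What becomes of the two carbon-oxygen bonds? C8-O1 rises to a double bond, and C2-O5 drops to a single bond. What else sits at C2? You find a difluoromethyl group on one side and a methoxymethyl group on the other. With H8 and O5 attached, C2 is drawn as a stereocentre in the product. The geometries are those optimised in the gas phase, and a solvent model enters by single-point energies on them; every barrier here is an electronic energy at B3LYP-D3(BJ)/def2-SVP; a barrier is counted from the separated molecules. In the gas phase this step's barrier is 15.4 kcal/mol; in a conductor-like polarizable continuum model of acetonitrile it is 17.8 kcal/mol; that makes a shift of +2.4 kcal/mol. Taking the 249 counted steps of the class together, the same change of medium shifts the barrier by +2.4 kcal/mol in the median, and by +1.7 kcal/mol to +3.0 kcal/mol in eight of ten; this step, itself counted, lies within that span. Where a further step of this class comes in, the barrier in the conductor-like model of acetonitrile is estimated as the one in the gas phase plus 2.4 kcal/mol, the margin being 0.7 kcal/mol (so far does the span reach from its median); the margin speaks of the shift alone and leaves open whether the continuum model is right. For the step at hand, 15.4 kcal/mol plus 2.4 kcal/mol gives 17.8 kcal/mol, the very value computed in the conductor-like model of acetonitrile, to the tenth; had nothing been added, 2.4 kcal/mol would lie between the two. With the geometries unchanged, a better level, ωB97M-V/def2-TZVP, gives this step a gas-phase barrier of 25.1 kcal/mol.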